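`C[Si](C)(C)[N:8]=[N+:7]=[N-:4].C/[CH:3]=[CH:9]/C=O>>C[Si](C)(C)[N:8]1[N:7]=[N:4][C@H:9](C=O)[C@H:3]1C`

`Fc1ccc([N:8]=[N+:7]=[N-:4])cc1.C/[CH:3]=[CH:9]/C=O>>C[C@@H:3]1[N:8](c2ccc(F)cc2)[N:7]=[N:4][C@H:9]1C=O`

Each of the two reactions drawn here, read from left to right, is a 1,3-dipolar cycloaddition of an azide to an alkene.

The single change between the two structures is the group on N8: a trimethylsilyl group in the trimethylsilyl member, a 4-fluorophenyl group in the 4-fluorophenyl member. In the trimethylsilyl member, N8 is bonded to a silicon atom that carries three methyl groups. In the 4-fluorophenyl member, N8 is bonded to a carbon of a benzene ring, and the fluorine stands on the ring carbon opposite that one. Each of these molecules is an organic azide, a chain of the three nitrogens N8, N7 and N4, drawn with a formal positive charge on the central N7 and a formal negative charge on the terminal N4. The partner in both members is crotonaldehyde, whose double bond C3-C9 carries a methyl group on C3 and an aldehyde group on C9. In both reactions two bonds form, N8-C3 and N4-C9, and no connection between atoms is lost. C3-C9 drops to a single bond, and N8-N7 drops to a single bond. The changed group sits directly on a reacting atom, N8, one end of the new bond to C3. Each product is a triazoline, a five-membered ring of N8, N7, N4, C9 and C3 with a double bond between N7 and N4; the ring carries the changed group on N8, the methyl group on C3 and the aldehyde group on C9.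

Gaps of 1.0 kcal/mol or less are left uncalled; both members' barriers are counted from the separated molecules; the geometries come from B3LYP-D3(BJ)/def2-SVP for both kinds of energy, the harmonic frequencies from the same level; the numbers compared are barriers at B3LYP-D3(BJ)/def2-SVP in the gas phase; 298.15 K and 1 atm, ideal gas, are the conditions of the free energies; at the saddle point the two molecules move as one: of two molecules' translation and rotation only one molecule's is left, and the free energy counts that loss where the electronic energy does not.

The trimethylsilyl member's barrier stands at 12.7 kcal/mol and the 4-fluorophenyl member's at 12.1 kcal/mol in electronic energy; with 0.6 kcal/mol between the two, the barriers are too close to call.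

In free energy the barrier is 28.0 kcal/mol for the trimethylsilyl member and 25.8 kcal/mol for the 4-fluorophenyl member: the two lie 2.2 kcal/mol apart, and the 4-fluorophenyl member has the lower barrier.

The trimethylsilyl member's barrier moves by +15.3 kcal/mol from electronic energy to free energy, the 4-fluorophenyl member's by +13.7 kcal/mol; the gap, the 4-fluorophenyl member's barrier less the trimethylsilyl member's, goes from -0.6 kcal/mol to -2.2 kcal/mol: a move of 1.6 kcal/mol.

Across 490 counted pairs of 505 reactions in this class, a gap moves by 0.5 kcal/mol in the median where a barrier moves by 13.8 kcal/mol (sizes alone), and by 1.0 kcal/mol or less in eight pairs of ten; where the gap is called in electronic energy, in 278 pairs, the order holds in free energy in 222, turns in none and is too close to call in 56; the count takes in this pair too.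

Should a further pair of this class come up, the gap in electronic energy stands for the gap in free energy, give or take 1.0 kcal/mol in eight cases of ten; a single barrier is another matter: its median move, 13.8 kcal/mol, is at least twice the gap's, 0.5 kcal/mol; the 1.0 kcal/mol comes from the spread of the gaps' moves and says nothing of the error of the harmonic treatment.

With 1.6 kcal/mol, the move of this pair's gap lies beyond the allowance of 1.0 kcal/mol; in electronic energy the two are too close to call; in free energy the 4-fluorophenyl member has the lower barrier.

How often such an estimate holds was counted on some computed cases of the class; for further cases it may hold less often.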